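The ring of atoms in which the bonds change is read off the labels of `C[C:1](=[CH2:3])[O:9][CH2:6]/[CH:2]=[CH:8]/C1OCCO1>>C[C:1]([CH2:3][C@@H:8](C1OCCO1)[CH:2]=[CH2:6])=[O:9]`. Start at the methylene end, C3, and walk along the chain. C3 is double-bonded to C1, C1 is bonded to O9, O9 to C6, C6 to C2, and C2 is double-bonded to C8. In the reactant this is an open chain of six atoms, and its two ends, C3 and C8, share no bond. At the saddle point the same atoms close a ring of six, and the shape of that ring is a boat.

Which bonds are made and which are lost? Set the two sides next to each other and one bond forms while one breaks. C3-C8 forms and joins the two ends of the chain. O9-C6 breaks and parts the oxygen from the allylic carbon.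

What becomes of the other bonds along the chain? Each of them changes its order. C1-O9 rises to a double bond, and C6-C2 rises to a double bond. C3-C1 drops to a single bond, and C2-C8 drops to a single bond.

Which groups stand by? The methyl group stays on C1. The dioxolane ring stays on C8, a five-membered ring with two oxygen atoms, and it is drawn the same on both sides.

What does the product look like? In `[CH2:6]=[CH:2][C@@H:8]([CH2:3][C:1](C)=[O:9])C1OCCO1`, C1 carries the methyl group, C3 and a double bond to O9, which makes it a methyl ketone. C6 and C2 are now a vinyl group on C8. C8 bears a hydrogen, C3, C2 and the dioxolane ring, four different substituents, and it is a stereocentre. The reactant `C=C(C)OC/C=C/C1OCCO1` has no stereocentre, and the two structures are isomers.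

Energies are electronic, at B3LYP-D3(BJ)/def2-SVP; the barrier is counted from the minimum at the reactant end of the path; each number in a solvent rests on single points at the gas-phase geometries and is set against the gas phase; 0.5 kcal/mol or less counts as about the same.

The calculation gives this rearrangement a barrier of 28.1 kcal/mol in the gas phase.

Acetonitrile lowers the barrier by 1.4 kcal/mol in the conductor-like model and lowers it by 0.9 kcal/mol in SMD.

Toluene lowers the barrier by 0.7 kcal/mol in the conductor-like model and lowers it by 0.3 kcal/mol in SMD: the second counts as about the same as in the gas phase.

In the conductor-like model the barrier comes out 0.7 kcal/mol lower in acetonitrile than in toluene.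

The charges are IAO charges.

The labelled atoms are C3, C1, O9, C6, C2 and C8, and at them C3-C8 forms, O9-C6 breaks, C1-O9 rises to a double bond, C6-C2 rises to a double bond, C3-C1 drops to a single bond and C2-C8 drops to a single bond.

At the transition state the labelled atoms bear 0.11 e more charge, signs aside, than at the reactant end of the path.

Of every 100 steps computed alike whose labelled atoms bear over 0.10 e more charge, signs aside, at the transition state, acetonitrile in the conductor-like model lowers the barrier in 64, leaves it about the same in 20 and raises it in 16: this step is one of the 64 with the lower barrier; in SMD acetonitrile lowers this step's barrier.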